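In `C[C@:4]12[C@@H](C(F)(F)F)[C@H]([N+](=O)[O-])[C@H:9]([N:2]=[N:3]1)[N:1]=[N:7]2>>C[C:4]1=[N:3][N:2]=[CH:9][C@@H]([N+](=O)[O-])[C@@H]1C(F)(F)F.[N:1]#[N:7]`, C4-N7 and N1-C9 are the two bonds that have to break, and no pair of atoms unbonded in the reactant ends up bonded. What is made is bond order between atoms that are already joined. C4-N3 rises to a double bond, and C9-N2 rises to a double bond. N2-N3 drops to a single bond. N7-N1 rises to a triple bond.

The reactant `C[C@:4]12[N:3]=[N:2][C@H:9]([N:1]=[N:7]1)[C@@H]([N+](=O)[O-])[C@@H]2C(F)(F)F` is a bicyclic cage with C4 and C9 as its bridgeheads. Three bridges of two atoms each join them: N3 and N2, doubly bonded to each other; N7 and N1, also doubly bonded to each other; and two saturated carbons. C4 carries a methyl group, and the bridge carbon next to it carries the trifluoromethyl group. C9 carries a hydrogen, and the bridge carbon next to it carries the nitro group, which holds the only formal charges in the molecule. No bond at those two bridge carbons changes.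

Breaking C4-N7 and N1-C9 releases N1 and N7 as dinitrogen, `N#N`. What remains is `C[C:4]1=[N:3][N:2]=[CH:9][C@@H]([N+](=O)[O-])[C@@H]1C(F)(F)F`, a six-membered ring of C4, N3, N2, C9 and the two bridge carbons. In that ring N3 and N2 are joined by a single bond, and each is doubly bonded to its carbon, N3 to C4 and N2 to C9. The methyl group stays on C4, C9 keeps its hydrogen, and the nitro and trifluoromethyl groups stay on their carbons. One molecule gives two.

The drawn structures settle which bonds change. They do not settle the height of the saddle point between reactant and products, and that height is the question in this case.

No structure was relaxed in a solvent: each number there rests on single points at the gas-phase geometries and is set against the gas phase; energies are electronic, at B3LYP-D3(BJ)/def2-SVP, the barrier counted from the minimum at the reactant end of the path; 0.5 kcal/mol or less counts as about the same.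

The calculation finds a barrier of 8.6 kcal/mol in the gas phase.

None of the four media moves the barrier by more than 0.5 kcal/mol: acetonitrile up 0.2 in the conductor-like model and up 0.5 in SMD, toluene up 0.1 and up 0.2: all four count as about the same as in the gas phase.

By charge is meant the IAO charge.

The labelled atoms are, as drawn, the bridgehead carbons C4 and C9 and the four nitrogens N1, N2, N3 and N7; at them C4-N7 and N1-C9 break, C4-N3 and C9-N2 rise to double bonds, N7-N1 rises to a triple bond and N2-N3 drops to a single bond.

Signs aside, the labelled atoms bear about as much charge at the transition state as at the reactant end of the path: within 0.10 e.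

Of every 100 of the 8,461 steps computed alike whose labelled atoms bear about as much charge, signs aside, at the transition state, within 0.10 e, acetonitrile in the conductor-like model lowers the barrier in 54, leaves it about the same in 33 and raises it in 13: this step is one of the 33 with about the same barrier; in SMD acetonitrile leaves this step's barrier about the same.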